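The bonds to be made and broken are named by the labels of `CO[C:9](=O)[C@@:5]1(C)[CH:7]=[CH:1][CH:2]=[C:3]1CC#N>>CO[C:9](=O)[C@@H:7]1[C:5](C)=[C:3](CC#N)[CH:2]=[CH:1]1`: C9-C7 forms and C9-C5 breaks. The step drawn here, read from left to right, is a [1,5]-sigmatropic shift of an acyl group around a cyclopentadiene ring. The reactant is a five-membered carbon ring of C5, C7, C1, C2 and C3, with double bonds between C7 and C1 and between C2 and C3. C5 is the one saturated ring atom. It is joined to both C7 and C3 and bears two substituents outside the ring, a methyl group and a methyl ester, whose carbonyl carbon C9 is the atom attached to C5. C9 also carries the carbonyl oxygen and the methoxy group, and these stay on it throughout the step. C7, C1 and C2 each bear one hydrogen. C3 bears a methylene group that ends in the cyano group; this side chain and the methyl group on C5 take no part in the bond changes. C5 and C7 are neighbours in the ring, so the ester group passes to the adjacent ring carbon, and the ring stays five-membered. The double bonds are rearranged in the same step: C5-C3 rises to a double bond, C1-C2 rises to a double bond, C7-C1 drops to a single bond, and C2-C3 drops to a single bond. In the product, C7 is the saturated ring atom, bearing the ester group and one hydrogen, while C5 keeps its methyl group as one end of the new C5-C3 double bond, whose other end, C3, holds the methylene group with its cyano group; the ring's other double bond now joins C1 and C2. Electronic energies in the gas phase, barriers from the reactant at its lowest located minimum; both levels on geometries from B3LYP-D3(BJ)/def2-SVP. 29.8 kcal/mol at B3LYP/def2-SVP, 29.8 kcal/mol at B3LYP-D3(BJ)/def2-SVP: this step's barrier moves by 0.0 kcal/mol between the two. Eight of ten of the 60 steps of its class computed alike show a move between -0.4 kcal/mol and +1.2 kcal/mol, with a median of +0.3 kcal/mol: this step lies inside that span. A small median move, +0.3 kcal/mol: on a next step of this class computed alike allow for 0.9 kcal/mol around the barrier at B3LYP/def2-SVP with the median added: so near the sum came to the barrier at B3LYP-D3(BJ)/def2-SVP in eight of ten or more of these steps. Tried on this step: 30.1 kcal/mol expected, 29.8 kcal/mol found at B3LYP-D3(BJ)/def2-SVP: off by 0.3 kcal/mol, inside the allowance.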